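`C[c:2]1[cH:5][cH:7]c(=O)o[cH:6]1.COB(OC)[C:4]#[CH:3]>>COB(OC)[C:4]1=[CH:3][C@H:6]2OC(=O)[C@@H:7]1[CH:5]=[C:2]2C`

`C[c:2]1[cH:5][cH:7]c(=O)o[cH:6]1.CC(C)(C)[C:4]#[CH:3]>>CC(C)(C)[C:4]1=[CH:3][C@H:6]2OC(=O)[C@@H:7]1[CH:5]=[C:2]2C`

Read from left to right, both reactions drawn here are of one class: each is a Diels-Alder reaction of a 2-pyrone with an alkyne.

The pyrone is the same in the dimethoxyboryl member and the tert-butyl member: a six-membered lactone ring with one ring oxygen, a carbonyl carbon beside it, and a methyl group on C2. Going round the ring from the carbonyl carbon come C7, C5, C2 and C6, and C6 closes the ring through the oxygen. C7 and C5 share a double bond, as do C2 and C6, so these four carbons make up the diene, with C7 and C6 at its ends. The partner in each reaction is a terminal alkyne, with a hydrogen on C3 and the varied group on C4.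

In both reactions two bonds form: C7-C4 and C6-C3. C7-C5 and C2-C6 drop to single bonds, C5-C2 rises to a double bond, and C4-C3 goes from triple to double. No bond breaks as drawn.

The one group that is changed sits on C4, an atom that gains a bond. In the dimethoxyboryl member, C4 bears a boron atom carrying two methoxy groups; in the tert-butyl member, C4 bears a carbon carrying three methyl groups.

Each product is a bridged bicyclic lactone with C6 and C7 as bridgeheads. Three two-atom bridges join them: the lactone unit, C5-C2 with its methyl group, and C4-C3 with the varied group.

The numbers compared are electronic energies in the gas phase; either member's barrier starts from the separated molecules; the energies at both levels rest on the geometries optimised at B3LYP-D3(BJ)/def2-SVP; a gap is called only where it is larger than 1.0 kcal/mol. The dimethoxyboryl member's barrier stands at 19.7 kcal/mol and the tert-butyl member's at 23.7 kcal/mol at M06-2X/def2-TZVP: the dimethoxyboryl member has the lower barrier, by 4.0 kcal/mol. For the dimethoxyboryl member the barrier at ωB97M-V/def2-TZVP is 19.1 kcal/mol, for the tert-butyl member it is 23.2 kcal/mol: the two lie 4.1 kcal/mol apart, and the dimethoxyboryl member has the lower barrier. The barriers move by -0.6 kcal/mol for the dimethoxyboryl member and by -0.5 kcal/mol for the tert-butyl member between M06-2X/def2-TZVP and ωB97M-V/def2-TZVP; the gap between the two, counted as the tert-butyl member's barrier less the dimethoxyboryl member's, changes from +4.0 kcal/mol to +4.1 kcal/mol, by 0.1 kcal/mol. Taking the counted pairs of the class together, 533 pairs of 315 reactions, barriers move by 0.5 kcal/mol in the median, gaps by 0.3 kcal/mol, each taken without its sign; in eight of ten pairs the gap moves by 0.6 kcal/mol at most; of the 319 pairs whose gap is called at M06-2X/def2-TZVP, the order at ωB97M-V/def2-TZVP is the same in 273, the reverse in none and too close to call in 46; this pair is one of those counted. For a further pair of this class, the gap at ωB97M-V/def2-TZVP is estimated as the gap at M06-2X/def2-TZVP, plus or minus 0.6 kcal/mol in eight cases of ten; against a gap's 0.3 kcal/mol, a barrier's own median move is 0.5 kcal/mol: more, but not twice as much; these numbers leave aside how near either level comes to the truth. For this pair the gap's move is 0.1 kcal/mol: within the 0.6 kcal/mol that covers eight cases of ten; the dimethoxyboryl member has the lower barrier at M06-2X/def2-TZVP and at ωB97M-V/def2-TZVP alike: the order holds.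

How often such an estimate holds was counted on some computed cases of the class; for further cases it may hold less often.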